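The reaction `[CH:3]#[N+:7][NH-:1].O=C1C=CC(=O)N1C[CH:6]=[CH2:8]>>O=C1C=CC(=O)N1C[C@@H:6]1[CH:3]=[N:7][NH:1][CH2:8]1` has to make C3-C6 and N1-C8, and it has to take one bond each out of C3-N7 and C6-C8. The step drawn here, read from left to right, is a 1,3-dipolar cycloaddition of a nitrile imine to an alkene. On the left stand two molecules. The nitrile imine `[CH:3]#[N+:7][NH-:1]` is a chain of three heavy atoms: C3 carries one hydrogen and is drawn triple-bonded to N7, N7 bears a formal positive charge, and N1 bears a formal negative charge and one hydrogen. The alkene `O=C1C=CC(=O)N1C[CH:6]=[CH2:8]` is a maleimide whose ring nitrogen carries an allyl group. Within that group, C6 is the internal alkene carbon, bearing one hydrogen and the methylene group attached to the ring nitrogen, and C8 is the terminal methylene carbon. On the right stands one molecule, `O=C1C=CC(=O)N1C[C@@H:6]1[CH:3]=[N:7][NH:1][CH2:8]1`. The new bond C3-C6 joins the carbon end of the nitrile imine to the internal alkene carbon, and the new bond N1-C8 joins its terminal nitrogen to the terminal alkene carbon. A five-membered ring of C3, N7, N1, C8 and C6 closes. C3-N7 is drawn as a double bond in the product, and C6-C8 drops to a single bond. The formal charges on N7 and N1 are absent from the product. C6 is a stereocentre there, drawn with one configuration. A reaction energy here is the product side's energy less the reactant side's, taken between the separate, relaxed molecules of the two sides; a single level serves throughout, B3LYP-D3(BJ)/def2-SVP in the gas phase, for geometries and harmonic frequencies too; throughout this class two molecules become one; 298.15 K, every species an ideal gas at 1 atm. A correction of +20.2 kcal/mol leads from this step's reaction energy of -66.1 kcal/mol in electronic energy to -45.9 kcal/mol in free energy. +15.3 kcal/mol is the entropy term by itself: two freely moving molecules have become one, which trades translation and rotation for vibration; the remaining +4.9 kcal/mol of the correction comes from zero-point energy and thermal enthalpy. Leaving the class aside and counting all 22,021 computed steps in which two molecules become one, none larger than 28 non-hydrogen atoms, +18.1 kcal/mol is the median correction, and from +16.1 kcal/mol to +19.7 kcal/mol lie four in five; where no class is known, add 18.1 kcal/mol to the electronic reaction energy and keep a margin of 2.0 kcal/mol. The margin is too narrow for some kinds of joining, though, whose correction is only about 15 kcal/mol. Set apart as this class, 324 counted steps show a median correction of +19.0 kcal/mol, with +18.1 kcal/mol to +20.4 kcal/mol for four in five; the step told here stands inside that range. For a further step of the class: add 19.0 kcal/mol to its electronic reaction energy to obtain the one in free energy; margin 1.4 kcal/mol, that range's farthest reach from its median; the margins told here describe the correction's spread, not the reaction energy's accuracy. On this step the coarser rule gives -48.0 kcal/mol against -45.9 kcal/mol computed: 2.1 kcal/mol apart, outside the coarser rule's margin of 2.0 kcal/mol. With the class's median instead, -66.1 kcal/mol plus 19.0 kcal/mol makes -47.1 kcal/mol, 1.2 kcal/mol away from the computed -45.9 kcal/mol, inside the class's margin of 1.4 kcal/mol; on this step the class's rule is the closer of the two.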